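`FC(F)(F)[C:8]#[N+:3][O-:1].FC(F)[C:2](C(F)(F)F)=[O:7]`

Bonds to make here are C8-O7 and O1-C2; bonds that give up a drawn order are C8-N3 and O7-C2, all in this reaction: `FC(F)(F)[C:8]#[N+:3][O-:1].FC(F)[C:2](C(F)(F)F)=[O:7]>>FC(F)[C@@:2]1(C(F)(F)F)[O:1][N:3]=[C:8](C(F)(F)F)[O:7]1`. The step drawn here, read from left to right, is a 1,3-dipolar cycloaddition of a nitrile oxide to a carbonyl group.

Notes on the left-hand molecule, `[O-:1][N+:3]#[C:8]C(F)(F)F`: its chain of reacting atoms runs O1, N3, C8, with a formal minus charge on O1, a formal plus charge on N3 and a triple bond between N3 and C8. Beyond N3, the one substituent on C8 is a trifluoromethyl group. The right-hand molecule, `[O:7]=[C:2](C(F)F)C(F)(F)F`, is a ketone. Its carbonyl carbon is C2 and its carbonyl oxygen is O7. C2 carries a trifluoromethyl group and a difluoromethyl group, the carbon of the latter holding two fluorines and one hydrogen. The two ends of the chain each pair with one end of the carbonyl group: O1, the charged oxygen, bonds to the carbonyl carbon C2, and C8 bonds to the carbonyl oxygen O7. C8-N3 is triple on the left and double on the right. O7-C2 drops to a single bond. The carbon-fluorine bonds and the carbon-hydrogen bond stay as drawn.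

What is new in `FC(F)[C@@:2]1(C(F)(F)F)[O:1][N:3]=[C:8](C(F)(F)F)[O:7]1` is a five-membered ring, running C2, O1, N3, C8, O7 and back to C2, with no formal charges left on it. C2 now bears two ring oxygens beside its two fluorinated groups and is a stereocentre as drawn, and C8 bears O7, its trifluoromethyl group and the double bond to N3.

Counted from the separated molecules; in this class two molecules meet at the saddle point; all at B3LYP-D3(BJ)/def2-SVP in the gas phase, the geometries and harmonic frequencies too. Added here is the change in zero-point energy, the energy that a molecule's vibrations keep even at absolute zero. 6.6 kcal/mol in electronic energy, 7.3 kcal/mol with zero-point energy: a correction of +0.7 kcal/mol. Four in five of 47 counted reactions of the class show a correction from +0.7 kcal/mol to +1.7 kcal/mol, median +1.0 kcal/mol. A margin of 0.7 kcal/mol around the electronic barrier plus 1.0 kcal/mol took in at least four in five of these reactions: keep it for a further reaction. This reaction's own sum, 7.6 kcal/mol, misses the computed 7.3 kcal/mol by 0.3 kcal/mol: inside the margin.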